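Take the reactant, `CC(C)c1ccc(-[c:2]2[n:5][n:4][n:3](C)[n:6]2)cc1`, and read what sits around its five-membered ring. A methyl group stands on N3, an aryl ring with an isopropyl group in the para position stands on C2, and N4, N5 and N6 carry no group at all. Now look at the whole step: `CC(C)c1ccc(-[c:2]2[n:5][n:4][n:3](C)[n:6]2)cc1>>CC(C)c1ccc([C:2]#[N+:6][N-:3]C)cc1.[N:5]#[N:4]`. As drawn, from left to right, this step is a loss of dinitrogen from a 2,5-disubstituted tetrazole to a nitrile imine. Which bonds go? C2-N5 breaks and N3-N4 breaks. Atoms N4 and N5 leave as dinitrogen, while C2, N6 and N3 stay behind with the aryl and methyl groups.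

What should you weigh for the climb? The forecaster reasoned that both breaking bonds lie in a delocalized ring, and that much stabilization must be given up before the triple bond of dinitrogen forms. It thought conjugation with the aryl ring on C2 would help somewhat, but it expected the methyl group on N3 to do little for the charge on that nitrogen. And the end of the step? The forecaster reasoned that dinitrogen would recover much of the cost of opening the ring. It expected the charge-separated dipole to keep the step uphill all the same.

Fix one thing before any energy: what follows is electronic energy at ωB97M-V/def2-TZVP on geometries from B3LYP-D3(BJ)/def2-SVP in the gas phase wherever nothing else is named, with each barrier counted from the reactant at its lowest located minimum. How high is the saddle point? The calculation gives a barrier in electronic energy above the reactant at its lowest located minimum at ωB97M-V/def2-TZVP//B3LYP-D3(BJ)/def2-SVP in the gas phase that comes to 51.6 kcal/mol. The blind forecast of 42.0 kcal/mol for the barrier in electronic energy above the reactant at its lowest located minimum at ωB97M-V/def2-TZVP//B3LYP-D3(BJ)/def2-SVP in the gas phase lies 9.6 kcal/mol under the calculated value.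

Where can the count start? Move the zero and you read a barrier in electronic energy above the minimum at the reactant end of the path at ωB97M-V/def2-TZVP//B3LYP-D3(BJ)/def2-SVP in the gas phase that comes to 51.6 kcal/mol.

Now keep the geometries and change the method. The barrier in electronic energy above the reactant at its lowest located minimum in the gas phase, always with the saddle point and the minima on both sides as optimised at B3LYP-D3(BJ)/def2-SVP, comes to 44.0 kcal/mol at B3LYP-D3(BJ)/def2-SVP, 42.6 kcal/mol at B3LYP-D3(BJ)/6-31G(d), 52.4 kcal/mol at M06-2X/6-31G(d), 53.0 kcal/mol at PBE0-D3(BJ)/def2-SVP and 51.6 kcal/mol at ωB97M-V/def2-TZVP. Take the shifts one at a time. To begin, set against B3LYP-D3(BJ)/def2-SVP, B3LYP-D3(BJ)/6-31G(d)//B3LYP-D3(BJ)/def2-SVP lowers the barrier, counted from the reactant at its lowest located minimum, by 1.4 kcal/mol, both in electronic energy in the gas phase. Next, set against B3LYP-D3(BJ)/def2-SVP, M06-2X/6-31G(d)//B3LYP-D3(BJ)/def2-SVP raises the barrier, counted from the reactant at its lowest located minimum, by 8.4 kcal/mol, both in electronic energy in the gas phase. And finally, set against B3LYP-D3(BJ)/def2-SVP, PBE0-D3(BJ)/def2-SVP//B3LYP-D3(BJ)/def2-SVP raises the barrier, counted from the reactant at its lowest located minimum, by 9.0 kcal/mol, both in electronic energy in the gas phase.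

Where does the step lead? The step ends with a reaction energy in electronic energy between the minima at the two ends of the path at ωB97M-V/def2-TZVP//B3LYP-D3(BJ)/def2-SVP in the gas phase that comes to 26.8 kcal/mol. It also shows a reaction energy in electronic energy between the minima at the two ends of the path at B3LYP-D3(BJ)/def2-SVP in the gas phase that comes to 25.2 kcal/mol. You can add a reaction energy in electronic energy between the separate, relaxed molecules of the two sides at ωB97M-V/def2-TZVP//B3LYP-D3(BJ)/def2-SVP in the gas phase that comes to 28.3 kcal/mol. The blind forecast of 22.0 kcal/mol for the reaction energy in electronic energy between the separate, relaxed molecules of the two sides at ωB97M-V/def2-TZVP//B3LYP-D3(BJ)/def2-SVP in the gas phase lies 6.3 kcal/mol under the calculated value.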